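`Clc1ccccc1[C:7]#[N+:9][O-:6].FC(F)(F)[C:1]#[CH:4]`

Both reactions start from the same dipole, `[O-:6][N+:9]#[C:7]c1ccccc1Cl`, whose carbon C7 bears an ortho-chlorophenyl ring and whose oxygen O6 is the terminal atom. The partner is a terminal alkyne, and the two reactions differ in the group on C1: trifluoromethyl in `C#CC(F)(F)F` and methoxymethyl in `C#CCOC`. The reactions as drawn are `Clc1ccccc1[C:7]#[N+:9][O-:6].FC(F)(F)[C:1]#[CH:4]>>FC(F)(F)[c:1]1[c:7](-c2ccccc2Cl)[n:9][o:6][cH:4]1` and `Clc1ccccc1[C:7]#[N+:9][O-:6].COC[C:1]#[CH:4]>>COC[c:1]1[c:7](-c2ccccc2Cl)[n:9][o:6][cH:4]1`: C7-C1 and O6-C4 form, and a five-membered ring closes. The varied group sits directly on C1, an atom that gains a bond, and C4 carries a hydrogen.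

From these structures the forecaster reasoned that the methoxymethyl group would perturb the triple bond only weakly. The trifluoromethyl group on C1 was expected to pull electron density out of the triple bond and to lower the alkyne's empty orbital. That should strengthen the interaction with the filled orbital of the dipole. The forecaster argued that C4 would become the electron-poor position for the nucleophilic oxygen O6. The forecaster concluded that the trifluoromethyl member would have the lower barrier, and it guessed a definite size for the gap.

What follows is electronic energy at ωB97M-V/def2-TZVP on geometries from B3LYP-D3(BJ)/def2-SVP in the gas phase, with each barrier counted from the separated molecules, wherever nothing else is named. The blind forecast that the trifluoromethyl member would have the lower barrier holds: the barrier in electronic energy above the separated molecules at ωB97M-V/def2-TZVP//B3LYP-D3(BJ)/def2-SVP in the gas phase for the methoxymethyl member, 13.4 kcal/mol, is higher than that for the trifluoromethyl member, 10.5 kcal/mol. As to the size of the effect, the blind forecast of 3.0 kcal/mol for the gap by which the trifluoromethyl member would lie below the other, both barriers taken in electronic energy above the separated molecules at ωB97M-V/def2-TZVP//B3LYP-D3(BJ)/def2-SVP in the gas phase, came out 0.1 kcal/mol too large, which counts as a hit. From one member to the other, the barrier in electronic energy above the separated molecules at ωB97M-V/def2-TZVP//B3LYP-D3(BJ)/def2-SVP in the gas phase of the methoxymethyl member lies 2.9 kcal/mol above that of the trifluoromethyl member. The barrier in electronic energy above the separated molecules at B3LYP-D3(BJ)/def2-SVP in the gas phase for the methoxymethyl member, 8.3 kcal/mol, is higher than that for the trifluoromethyl member, 6.7 kcal/mol. Where the step ends, the reaction energy in electronic energy between the separate, relaxed molecules of the two sides at ωB97M-V/def2-TZVP//B3LYP-D3(BJ)/def2-SVP in the gas phase for the methoxymethyl member, -83.7 kcal/mol, is higher than that for the trifluoromethyl member, -87.2 kcal/mol.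

Next come the two transition states, in each of which the reacting atoms C7, N9, O6, C4 and C1 form a ring of five atoms. By bond order is meant the Wiberg bond order in the IAO basis, by charge the IAO charge, at B3LYP-D3(BJ)/def2-SVP. The varied group stands on C1. The bond to look at is C7-C1, and then O6-C4 at the terminal carbon. The two members are about the same in the C7-C1 distance, the O6-C4 distance, the charge on C7 and the charge on O6, all at the transition state. At the transition state of the trifluoromethyl member, O6-C4 and C7-C1 are about equally far along, and at the transition state of the methoxymethyl member, C7-C1 and O6-C4 are about equally far along. The transition state is early in both members.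

That leaves the charges on the two alkyne carbons. At the carbon that bears the group, the charge on C1 at the transition state of the methoxymethyl member, -0.09 e, is more positive than that at the transition state of the trifluoromethyl member, -0.14 e. At the terminal carbon, the charge on C4 at the transition state of the trifluoromethyl member, -0.11 e, is more positive than that at the transition state of the methoxymethyl member, -0.17 e. Which of these charges goes with the barrier in this pair?

In this pair the lower barrier in electronic energy above the separated molecules at ωB97M-V/def2-TZVP//B3LYP-D3(BJ)/def2-SVP in the gas phase goes with the less negative charge on C4 at the transition state.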